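Two bonds have to be made in `COC(=O)C[N+:4](=[CH2:5])[O-:2].N#CC[C:1]#[CH:9]>>COC(=O)C[N:4]1[CH2:5][C:1](CC#N)=[CH:9][O:2]1`: C5-C1 forms between the methylene carbon of the nitrone and the internal carbon of the alkyne, and O2-C9 forms between the nitrone oxygen and the terminal alkyne carbon. The nitrone has its reacting atoms in a row: C5 is double-bonded to N4, which carries a formal positive charge, and N4 is singly bonded to O2, which carries a formal negative charge. The remaining substituent on N4 is a methylene group attached to a methyl ester group. The alkyne is terminal: C9 bears one hydrogen, and C1 bears a cyanomethyl group, a methylene group attached to a cyano group. On the nitrone side, C5-N4 drops to a single bond and the two formal charges disappear. On the alkyne side, C1-C9 drops from a triple to a double bond. The product is a neutral molecule with a new ring of five atoms, in which C1 and C9 are the alkene carbons and C5 is a ring methylene carbon. A card (the numbers of one class's reactions, counted together) of this reaction's class rests on 39 reactions that we have computed ourselves; each is, as drawn, a 1,3-dipolar cycloaddition of a nitrone to an alkyne; these reactions all pair a nitrone with a terminal alkyne; the card takes, of each reaction, the path that bonds the substituted carbon of the alkyne to the carbon end of the dipole. Energies are electronic energies at ωB97M-V/def2-TZVP//B3LYP-D3(BJ)/def2-SVP in the gas phase; a barrier counts from the separated molecules. 11.8 kcal/mol is the card's median barrier, and 9.1 kcal/mol to 13.7 kcal/mol holds eight of ten of its barriers. As an estimate for a member left out, the median of the others has a mean absolute error of 1.8 kcal/mol; for 62% of the members it lies within two kcal/mol. The card's estimate for this reaction, made without it, comes to 11.8 kcal/mol. This reaction's own calculation finds a barrier of 9.3 kcal/mol. This reaction's barrier falls inside the span of eight of ten of the card's barriers. The estimate missed by 2.5 kcal/mol, too high; that is larger than the card's mean error of 1.8 kcal/mol. At the saddle point, eight of ten of the card's reactions show C5-C1 at 2.16 Å to 2.26 Å; estimate 2.22 Å, calculation 2.24 Å; eight of ten of the card's reactions show O2-C9 at 1.98 Å to 2.12 Å; estimate 2.07 Å, calculation 2.12 Å.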